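`[BH3-:6][NH3+:7].C/[N:5]=[CH:9]/c1cccc(C#N)c1`

Notes on the borane step, for later. Start with what sits where. One partner is ammonia borane: B6 carries three hydrogens and a formal negative charge, N7 carries three hydrogens and a formal positive charge, and B6 and N7 are bonded to each other. Two of those hydrogens are named here for the atoms they start on: H6 on B6 and H7 on N7. The other partner is an imine. N5 bears a methyl group and is double-bonded to C9. C9 bears one hydrogen and a benzene ring, and that ring has a cyano group at the meta position relative to C9. So the groups next to the reacting atoms are a methyl group on one end of the imine and the ring on the other, while the boron partner has only hydrogens on its two heavy atoms. The cyano group is a second carbon-nitrogen multiple bond in the molecule, but it carries no label and is drawn the same on both sides, as is the ring.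

Written out, the whole change is `[BH3-:6][NH3+:7].C/[N:5]=[CH:9]/c1cccc(C#N)c1>>[BH2:6][NH2:7].C[NH:5][CH2:9]c1cccc(C#N)c1`.

Now read the two sides against each other. On the right, the boron partner has lost one hydrogen from each heavy atom and the formal charges are gone: B6 and N7 each keep two hydrogens, and the boron-nitrogen bond is drawn single on both sides. The imine has taken up exactly those two hydrogens. The former H6 now sits on C9 and the former H7 on N5. N5 ends as a secondary amine nitrogen, bonded to the methyl group, C9 and the former H7, and C9 ends as a methylene carbon between N5 and the ring. Counting bonds, two bonds to hydrogen break, two bonds to hydrogen form, and the carbon-nitrogen double bond of the imine ends as a single bond. Both transfers belong to one step with one saddle point. How high is that saddle point?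

Each number in a solvent rests on single points at the gas-phase geometries, in electronic energy at B3LYP-D3(BJ)/def2-SVP, and is set against the gas phase; the barrier is counted from the complex of the two partners; up to 0.5 kcal/mol counts as about the same. The calculation gives the step a barrier of 18.4 kcal/mol in the gas phase. The conductor-like model raises the barrier by 4.8 kcal/mol in acetonitrile and raises it by 2.7 kcal/mol in toluene. SMD raises the barrier by 5.7 kcal/mol in acetonitrile and raises it by 2.9 kcal/mol in toluene. Between the conductor-like model and SMD the barrier differs most for acetonitrile: by 0.9 kcal/mol, SMD's being the higher. The charges are IAO charges. As drawn, B6 and N7 are the boron and nitrogen of the adduct, H6 and H7 the hydrogens on them, and N5 and C9 the imine nitrogen and carbon; at these atoms H7-N7 and B6-H6 break, H7-N5 and H6-C9 form, and C9-N5 drops to a single bond. The named atoms bear about as much charge, whatever its sign, at the transition state as at the reactant end of the path. In every 100 steps computed alike whose named atoms bear about as much charge, signs aside, at the transition state, acetonitrile in the conductor-like model lowers the barrier in 47, raises it in 18 and leaves it about the same in 35: this step belongs to the 18 with the higher barrier; in SMD acetonitrile raises this step's barrier.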